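`FC(F)(F)c1cccc(-n2ncc3c2CCC[C:1]3=[O:3])c1.[MnH:4]<-1<-2(<-[C-]#[O+])(<-[C-]#[O+])<-[P:6](C)(C)CC[NH:7]2CC[P:5]1(C)C`

The organic partner is a ketone: C1 carries O3 and is bonded to a pyrazole carbon, inside a six-membered ring fused to that pyrazole, and the pyrazole nitrogen next to the ring fusion carries a trifluoromethylphenyl group. It is drawn as a separate molecule beside the manganese hydride pincer complex, with no bond between them, and that pair is what I need to follow here: `FC(F)(F)c1cccc(-n2ncc3c2CCC[C:1]3=[O:3])c1.[MnH:4]<-1<-2(<-[C-]#[O+])(<-[C-]#[O+])<-[P:6](C)(C)CC[NH:7]2CC[P:5]1(C)C>>[Mn+:4]<-1<-2(<-[C-]#[O+])(<-[P:6](CC[NH:7]1CC[P:5]2(C)C)(C)C)<-[C-]#[O+].FC(F)(F)c1cccc(-n2ncc3c2CCC[C@H:1]3[O-:3])c1`. The step is the shift of a hydride from a pincer complex of manganese to a carbonyl group, as far as the ion pair. In the drawing C1-H4 forms while Mn4-H4 breaks. Behind geometries and energies stands a neural network potential named OrbMol v2.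

Now the metal. The ligands on Mn4 at the start include two carbon monoxide ligands and an amine pincer with two dimethylphosphino arms. Each arm runs from N7 through an ethylene bridge to its phosphorus, P5 or P6, and forms a five-membered ring with Mn4. H4 is the hydride on Mn4, and H7 is the hydrogen on N7. In the drawing an arrow marks a bond for which the ligand gives both electrons. In the drawn end, O3 carries a negative charge and Mn4 a positive one, and C1 has become a stereocentre.

Things the drawing leaves open, for my notes. Do the partners sit apart or together before the hydride moves? Which spin state do the points have? Does H4 let go of Mn4 entirely at the end? Where is H7 after the transfer, and what do the ions do?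

The two drawn molecules form one complex at the start. All three points were calculated with paired spins, as a singlet.

Next, the geometry at the crossing. C1-H4 is 1.57 Å at the top of the barrier, and Mn4-H4 is 1.74 Å at the top of the barrier. The angle Mn4-H4-C1 is 154° at the top of the barrier. O3···H7 is 1.69 Å at the top of the barrier, and at the top of the barrier N7-H7 is 1.04 Å. At the top of the barrier O3-C1 measures 1.26 Å. At the top of the barrier Mn4-N7 comes to 2.13 Å. Mn4-P5 measures 2.25 Å at the top of the barrier, and Mn4-P6 is 2.26 Å at the top of the barrier.

Then the final picture. The drawing leaves it out, but at the end H4 is still held by Mn4 as well. At the end H7 is still on N7 and holds O3, and the two ions lie together as a pair. No bond lengths are given for the start and the end, as too few were checked.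

On to the energies. OrbMol v2 aims to copy ωB97M-V/def2-TZVPD, and a small network trained at this level on similar steps corrected its electronic energies. The electronic energies include no zero-point energy, and a hydrogen moves in this step. Energies are gas-phase electronic energy, counted from the first minimum. From there the hydride has to cross a 12.7 kcal/mol barrier. The start is one located arrangement of the partners, in one conformer, which need not be the lowest. The second minimum sits 10.4 kcal/mol above the first. That leaves 2.3 kcal/mol for the reverse step. One barrier of the step, forward or back, is near the method's error.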